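A: The step is drawn as `CC(C)C[C@@H](/N=C/c1c[nH]c2ccccc12)[C:1](=O)[O-:4].C=C[CH2:5][Br:9]>>C=C[CH2:5][O:4][C:1](=O)[C@@H](CC(C)C)/N=C/c1c[nH]c2ccccc12.[Br-:9]`. The forecaster thought that O4 should attack C5 from the back and that bromide should leave from the opposite side.

B: What would hold the two partners together beforehand?

A: The forecaster pictured the anion held against the allyl bromide through contacts with the polarised hydrogens on C5 and the vinyl group. It reasoned that this arrangement should be stabilised and that the charge should be bare.

B: And the attacking group?

A: The forecaster judged a delocalised carboxylate to be a fairly weak nucleophile next to an alkoxide. It reasoned that this should raise the barrier.

B: What would pull the other way?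

A: The forecaster argued that a primary C5 should be open to attack and that the vinyl group should stabilise the transition state by overlap of its pi system. It expected bromide to be a good leaving group and the step to be clearly exothermic.

B: Would the far end of the substrate play any part?

A: The forecaster thought the hydrogen on the indole nitrogen might fold back toward the carboxylate; that contact would add slightly to the barrier. It assumed that the free energy correction should add slightly as well.

B: And the geometry at the saddle point?

A: The forecaster inferred a somewhat early transition state from the exothermic step, with a fairly synchronous substitution. It expected C5-Br9 to be stretched and O4-C5 to be long compared with the bond in the product ester.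

B: Now the calculation. What kind of step is this, and what stands behind the energies?

A: The step is a substitution of halide by a carboxylate. The source of both geometries and energies is the neural network potential OrbMol v2. Counting starts at the complex of both partners, with gas-phase free energy (1 atm, 298 K, Grimme's treatment of low modes), except where stated.

B: How high is the step?

A: The computed step has a barrier of 14.7 kcal/mol. The blind forecast of 13.0 kcal/mol for the barrier lay 1.7 kcal/mol too low. A single initial conformer lies behind the barrier.

B: What does the saddle point look like in terms of bonding?

A: GFN2-xTB provided charges and Wiberg bond orders. The optimised structure carries a bond order of 0.26 for O4-C5 at the saddle and a bond order of 0.48 for C5-Br9. Beside them stands a bond order of 1.41 for C1-O4.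

B: Where does the charge sit?

A: The substrate has given up charge at the saddle point, and the allyl bromide has taken up charge at the transition state.

B: What about the bond to bromine?

A: The calculation gives a C5-Br9 separation of 1.99 Å at the reactant end of the path and a C5-Br9 distance of 2.48 Å at the saddle point. The forecast of 2.36 Å for C5-Br9 came out 0.12 Å too short.

B: And the bond to oxygen?

A: Here the computed structures give O4-C5 at 1.43 Å at the product end and an O4-C5 distance of 2.10 Å at the transition state. The forecast of 2.03 Å for O4-C5 turned out 0.07 Å too short. The potential stands in for ωB97M-V/def2-TZVPD.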